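`[Pd+:3](<-[OH:2][B-:5]1([c:4]2ccc(cc2)F)OCCO1)([c:1]1c(C2C[C@H](CO)ON=2)nc(CCCC)[nH]1)<-[P:6](c1ccccc1)(c1ccccc1)c1ccccc1>>[Pd:3](<-[P:6](c1ccccc1)(c1ccccc1)c1ccccc1)([c:4]1ccc(F)cc1)(<-[OH:2][B:5]1OCCO1)[c:1]1c(C2=NO[C@H](C2)CO)nc(CCCC)[nH]1` You asked what it costs to move the fluorophenyl ring onto palladium, and the walk begins at the fluorine. That ring leads to C4, which sits on B5, the formally negative centre that also holds the oxygens of a glycol ring and O2. O2 carries a hydrogen and gives both electrons to Pd3, the formal cation. The drawing leaves it out, but C4 bridges B5 and Pd3 from the start. Pd3 also holds C1 of an imidazole ring, which bears a butyl chain and a dihydroisoxazole ring with a hydroxymethyl group. The phosphine is triphenylphosphine, bound through P6. In kind, the step is a transmetalation from boron to palladium. C4 leaves B5 for Pd3. The energies and coordinates were computed with OrbMol v2, a neural network potential. A forecast came first, from the drawing alone.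

The forecaster saw a ring already assembled from Pd3, O2, B5 and C4, and judged that little reorganisation was needed beyond a shift of C4 from boron to the metal. It took the fluorine as a minor drag on the nucleophilicity of C4, and it thought the glycol oxygens left B5 Lewis acidic enough to hold the aryl group reasonably well. The tight ring at the saddle and the strong pull of P6 across from C4 led it to a real barrier of middling height. It judged the step clearly downhill, as the charge separation between cationic palladium and anionic borate collapsed in the gas phase and a strong sigma bond formed from palladium to the aryl carbon. Against that it weighed the lost bond between carbon and boron and the weaker donation from O2, now a neutral hydroxyl on boron. It placed the saddle somewhat late in palladium contact, with the new bond to C4 well along and the bond to boron stretched only part of the way.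

Only this step of the coupling was computed, starting from the bound boronate. The forecast now meets the calculation, energies first. The scale is gas-phase electronic energy, from the starting minimum. The climb from the start takes a barrier of 11.0 kcal/mol. The path began from one initial conformer. For the barrier the forecast came to 12.0 kcal/mol, 1.0 kcal/mol too high. The end lies 2.6 kcal/mol below the start, which leaves 13.6 kcal/mol for the reverse step. For end minus start the forecast was -18.0 kcal/mol, 15.4 kcal/mol too low. The potential stands in for ωB97M-V/def2-TZVPD. The geometry comes next. At the saddle point the four atoms on Pd3 pair off, C4 across from P6 and O2 across from C1. At the start Pd3-C4 is 2.34 Å, at the transition state 2.13 Å, at the end 2.03 Å. On the forming bond at the saddle point the forecaster offered 2.22 Å, which is 0.09 Å too long. At the start C4-B5 is 1.64 Å, at the saddle point 1.99 Å. For the breaking bond at the transition state the forecast was 1.88 Å, 0.11 Å too short. B5-O2 reads 1.46 Å in the transition structure, against 1.56 Å at the start and 1.39 Å at the end. Pd3-O2 is 2.11 Å at the start and 2.14 Å in the transition state. Pd3-C1 keeps the value 1.96 Å from start to end. The angle C1-Pd3-C4 is 105° at the start, 90° in the transition structure and 83° at the end. At the start the angle C1-Pd3-O2 is 174°, at the saddle point 170°, at the end 172°.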